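`[CH2:2]=[O+:3][O-:7].C[C:4](C)=[CH:5]C=O`

Which bonds change when this carbonyl oxide meets this alkene, and what does the path look like?

Two new bonds have to be made, C2-C4 and O7-C5, in the reaction `[CH2:2]=[O+:3][O-:7].C[C:4](C)=[CH:5]C=O>>C[C:4]1(C)[CH2:2][O:3][O:7][C@@H:5]1C=O`. No bond has to be broken outright, but C2-O3 drops to a single bond and C4-C5 drops to a single bond.

Let us read each partner slowly, atom by atom. In `[CH2:2]=[O+:3][O-:7]`, C2 is a methylene end joined by a double bond to O3, the middle atom, which carries the formal positive charge. O7 stands at the other end of that chain of three atoms and carries the formal negative charge. In `C[C:4](C)=[CH:5]C=O`, C4 bears two methyl groups, and C5 bears one hydrogen and the formyl group. C4 and C5 are joined by the double bond.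

Now join the ends of the chain to the alkene carbons: C2 goes to C4, O7 goes to C5, and O3 stays bonded to O7. The product `CC1(C)COO[C@@H]1C=O` carries no formal charges. It holds a five-membered ring, and two neighbouring ring atoms are oxygens. The two methyl groups and the formyl group stay on that ring as substituents.

The step drawn here, read from left to right, is a 1,3-dipolar cycloaddition of a carbonyl oxide to an alkene.

To talk about heights we need a reference: the level is B3LYP-D3(BJ)/def2-SVP in the gas phase and the energies are given in electronic energy, unless something else is named; a barrier is counted from the complex of the two partners. To talk about the state of a bond we need a definition too: bond orders are Wiberg bond orders in the IAO basis.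

The transition state in the calculation has the shape exo, s-cis, with formyl as the reference group. Where on the path does this transition state lie? The transition state comes at 31% of the stretch of the path in which the bonds change.

How high does it stand? The calculation gives a barrier of 3.0 kcal/mol in electronic energy above the complex of the two partners at B3LYP-D3(BJ)/def2-SVP in the gas phase. Beside it stands a barrier of 5.1 kcal/mol in electronic energy above the complex of the two partners at ωB97M-V/def2-TZVP//B3LYP-D3(BJ)/def2-SVP in the gas phase.

And how much of the change in C2-C4 and O7-C5 has happened at that point? The two forming bonds have made 22% of their change in bond order at the transition state, on average: by that measure (under 40% early, over 60% late) it is early; where it lies on the way, in per cent of the stretch, is another measure. Along the path the bonds change in one stage.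

Look next at C2-C4 and O7-C5: at 49% of the stretch of the path in which the bonds change the electronic energy at B3LYP-D3(BJ)/def2-SVP in the gas phase is 0.2 kcal/mol above the complex of the two partners, with C2-C4 at 1.99 Å (bond order 0.54), O7-C5 at 2.26 Å (0.36).

Stay with C2-C4 and O7-C5 once again: at 100% of that stretch the energy is -39.2 kcal/mol, with C2-C4 at 1.55 Å (bond order 0.95), O7-C5 at 1.58 Å (0.87).

Mind you, the point at 100% of that stretch is not the path's end: its energy stands 11.4 kcal/mol above the minimum at the product end of the path. The step as drawn has a reaction energy in electronic energy between the minima at the two ends of the path at B3LYP-D3(BJ)/def2-SVP in the gas phase that comes to -50.6 kcal/mol. For steps of this kind the more reliable ωB97M-V/def2-TZVP puts the reaction energy about 6 kcal/mol lower than B3LYP-D3(BJ)/def2-SVP does, which would make it about -57 kcal/mol for this step.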